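Student: How high is the barrier for closing `Cc1coc(O)c1` to `CC1=CC2(O)OC12`, and what does the transition state look like?

Tutor: Let us begin where a forecaster began who had only the two drawings. The forecaster pictured the step as the collapse of a flat five-membered ring into a bicyclic skeleton. To the forecaster this should be costly on every count. It reasoned that the special stabilisation of the cyclic conjugated ring would be given up. It reasoned too that the two small fused rings of the product would be expensive to build. The forecaster judged that the hydroxyl group and the methyl group would do little to ease this. From all that, the barrier was expected to be very high. The forecaster reasoned that a step so costly in energy should have a transition state that looks like the product, and it concluded that the transition state would be late. The new bond was expected to be much shorter there than the starting separation of its two carbons, yet still longer than an ordinary single bond.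

Now read the drawings yourself, with the labels of `C[c:3]1[cH:6]o[c:9](O)[cH:7]1>>C[C:3]1=[CH:7][C:9]2(O)O[CH:6]21`. C9 carries the hydroxyl group and C6 carries a hydrogen. Both are bonded to the ring oxygen. C9-C6 forms, so a three-membered ring of C9, C6 and the oxygen appears in the product. The remaining carbons, C3 and C7, then share a four-membered ring with C9 and C6. C3 carries the methyl group. In the drawn structures C9-C7 drops to a single bond, C3-C7 rises to a double bond, and C3-C6 drops to a single bond.

What does the geometry of the saddle point say? The optimised structure has a single imaginary frequency of 553i cm-1, and the path runs in one stage. Along the new bond the calculation finds a C9-C6 distance of 1.88 Å at the transition state. On that length, the forecast of 1.90 Å for C9-C6 was 0.02 Å too long, which counts as a hit. For reference, the closed bicycle has a C9-C6 distance of 1.46 Å at the product end of the path.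

Next, how far have the bonds come? A word on terms: by bond order is meant the Wiberg bond order in the IAO basis, by charge the IAO charge, at B3LYP-D3(BJ)/def2-SVP. The saddle point shows a bond order of 0.46 for C9-C6 at the transition state, and C9-C6 has covered 43% of the way to its product bond order. Around the carbon frame there are a bond order of 0.96 for C9-C7, a bond order of 1.73 for C3-C7 and a bond order of 1.03 for C3-C6. The charges on the two termini can be set side by side as well. C9 carries 0.37 e on C9 at the reactant end of the path and 0.52 e on C9 at the transition state. C6 carries -0.04 e on C6 at the reactant end of the path and -0.24 e on C6 at the transition state. As for where the saddle point lies along the path, the blind forecast that the transition state would be late does not hold: the transition state is central.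

Finally the energies, which were your question. The convention is this: the level is M06-2X/def2-TZVP//B3LYP-D3(BJ)/def2-SVP in the gas phase and the energies are given in electronic energy, unless something else is named; a barrier is counted from the minimum at the reactant end of the path. Between its two ends the step has a 63.9 kcal/mol reaction energy in electronic energy between the minima at the two ends of the path at M06-2X/def2-TZVP//B3LYP-D3(BJ)/def2-SVP in the gas phase. The climb to the saddle point comes out as a barrier of 90.4 kcal/mol in electronic energy above the minimum at the reactant end of the path at M06-2X/def2-TZVP//B3LYP-D3(BJ)/def2-SVP in the gas phase. The blind forecast of 68.0 kcal/mol for the barrier in electronic energy above the minimum at the reactant end of the path at M06-2X/def2-TZVP//B3LYP-D3(BJ)/def2-SVP in the gas phase was 22.4 kcal/mol too low.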